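The five-membered ring of `CO[C:1]1=[CH:7][CH:4]=[CH:3]C1` holds the diene C1, C7, C4 and C3, and a methoxy group sits directly on its end atom C1. The partner is `[CH2:6]=[CH:8]C=O` in the formyl member and `[CH2:6]=[CH:8][N+](=O)[O-]` in the nitro member. These two partners differ in one group, the one on C8, and the other alkene carbon, C6, is a methylene end in both. Two bonds form, C1-C6 and C3-C8, so the varied group stands on an atom that gains a bond. In the drawn product C7-C4 rises to a double bond, while C1-C7, C4-C3 and C6-C8 each drops to a single bond.

From the methoxy group on C1 one would expect the diene to supply electron density and the alkene partner to accept it. The forecaster reasoned that the barrier would fall as the partner became more electron-poor. The forecaster judged the nitro group a stronger withdrawing group than the formyl group. The forecaster concluded that the nitro member would have the lower barrier. The forecaster guessed a figure for the gap as well.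

The level is ωB97M-V/def2-TZVP//B3LYP-D3(BJ)/def2-SVP in the gas phase and the energies are given in electronic energy, unless something else is named; a barrier is counted from the separated molecules. The blind forecast that the nitro member would have the lower barrier holds: the barrier in electronic energy above the separated molecules at ωB97M-V/def2-TZVP//B3LYP-D3(BJ)/def2-SVP in the gas phase for the formyl member, 13.8 kcal/mol, is higher than that for the nitro member, 10.8 kcal/mol. As to the size of the separation, the blind forecast of 3.0 kcal/mol for the gap by which the nitro member would lie below the other, both barriers taken in electronic energy above the separated molecules at ωB97M-V/def2-TZVP//B3LYP-D3(BJ)/def2-SVP in the gas phase, came out exactly right, which counts as a hit. Across the pair, the barrier in electronic energy above the separated molecules at ωB97M-V/def2-TZVP//B3LYP-D3(BJ)/def2-SVP in the gas phase of the formyl member lies 3.0 kcal/mol above that of the nitro member.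

In the formyl member the reacting atoms form a ring of six atoms, endo and s-cis; in the nitro member they form a ring of six atoms, endo. By bond order is meant the Wiberg bond order in the IAO basis, by charge the IAO charge, at B3LYP-D3(BJ)/def2-SVP. As for the position on the path, the transition state is early in both members. The inquiry into the transition states starts from C8, the atom that carries the varied group. At that atom, the charge on C8 at the transition state of the nitro member, -0.12 e, is more positive than that at the transition state of the formyl member, -0.20 e. At its neighbour, the methylene end, the charge on C6 at the transition state of the formyl member, -0.27 e, is more positive than that at the transition state of the nitro member, -0.30 e. Turning to the two forming bonds and the diene ends, the two members are about the same in the mean share of their change in bond order that the two forming bonds have made, the charge on C1 and the charge on C3, all at the transition state. Within the formyl member, C1-C6 is further along than C3-C8 at the transition state of the formyl member. How evenly do the bonds change in the two members? The synchronicity at the transition state of the nitro member, 0.91, is larger than that at the transition state of the formyl member, 0.78.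

For the step as a whole, from the separate molecules to the product, the reaction energy in electronic energy between the separate, relaxed molecules of the two sides at ωB97M-V/def2-TZVP//B3LYP-D3(BJ)/def2-SVP in the gas phase for the formyl member, -25.1 kcal/mol, is higher than that for the nitro member, -31.2 kcal/mol. With the energies taken at the level used for the geometries, the barrier in electronic energy above the separated molecules at B3LYP-D3(BJ)/def2-SVP in the gas phase for the formyl member, 8.4 kcal/mol, is higher than that for the nitro member, 5.2 kcal/mol.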